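How far along its path does the saddle point of this step lie, and where does that stand among steps of the same kind?

Let us begin at the reactant end of the path, before any bond has started to change. The reaction as drawn is `O=[N+]([O-])c1cccc([C:4]#[N+:7][S-:3])c1.C[C:6]#[C:5]Br>>C[c:6]1[s:3][n:7][c:4](-c2cccc([N+](=O)[O-])c2)[c:5]1Br`.

As drawn, from left to right, this step is a 1,3-dipolar cycloaddition of a nitrile sulfide to an alkyne.

Take the nitrile sulfide, `O=[N+]([O-])c1cccc([C:4]#[N+:7][S-:3])c1`, atom by atom. Its reacting part is a chain of three atoms: C4, N7 and S3. C4 is joined to N7 by a triple bond, N7 carries a formal positive charge and S3 a formal negative charge. S3 stands at the end of the chain and has no other neighbour. At the other end, C4 carries an aryl group, a benzene ring with a nitro group meta to the ring carbon bonded to C4.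

Now the alkyne, `C[C:6]#[C:5]Br`. Its triple bond joins C5 and C6. C5 carries a bromine atom and C6 carries a methyl group, so neither alkyne carbon bears a hydrogen.

Next, the bonds. Two bonds form, and no bond breaks. C4-C5 is a new bond between the aryl-bearing carbon of the nitrile sulfide and the bromine-bearing carbon of the alkyne. S3-C6 is a new bond between the sulfur and the methyl-bearing carbon. C4-N7 and C5-C6 remain as bonds between the same atoms: each is drawn triple in the reactants and as a ring bond in the product, and each goes down in bond order along the step. N7 and S3 stay bonded to each other.

The product, `C[c:6]1[s:3][n:7][c:4](-c2cccc([N+](=O)[O-])c2)[c:5]1Br`, holds one new five-membered ring. Walking around it from sulfur, we pass S3, N7, C4, C5 and C6, and then return to S3. Every group stays where it was drawn: the aryl group on C4, the bromine on C5 and the methyl group on C6, while S3 and N7 carry no group at all.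

Those are the two ends of the path. Where between them does the saddle point lie, and how far have C4-C5 and S3-C6 come when the path reaches it?

How far a bond has come means the share that it has made of its change in Wiberg bond order between the path's two ends; energies are electronic, at B3LYP-D3(BJ)/def2-SVP, in the gas phase, counted from the complex of the two partners. This step's barrier is 17.0 kcal/mol and its reaction energy -75.4 kcal/mol. At the saddle point C4-C5 measures 2.38 Å (bond order 0.20) and S3-C6 measures 2.74 Å (bond order 0.21). At the saddle point the two forming bonds have come 18% of their way on the mean; its class, 205 steps computed alike, has a median of 18%, with eight of ten from 16% to 20%: this step lies inside that span. Halved at the median of their reaction energies, -75.4 kcal/mol, these steps show a median of 17% at the saddle points of the more downhill half and of 19% in the other half: in this class the bonds have come less far at the saddle points of the more downhill steps; this step is of the more downhill half. Beside two other classes computed alike, from the most downhill on, each with its median reaction energy and the median of how far the bonds have come at its saddle points: this step's class, 205 steps: -75.4 kcal/mol, 18%; a six-electron ring closure of a dienylketene to a cyclohexa-2,4-dienone, 94 steps: -28.2 kcal/mol, 28%; a 1,3-dipolar cycloaddition of nitrous oxide to an alkene, 71 steps: +0.9 kcal/mol, 42%. A next step of this step's class has 2 points to allow for around the class's median: eight of ten or more of its steps keep within that; less far the more downhill that next step is. This step's reaction energy is better taken from ωB97M-V/def2-TZVP, which on the same geometries gives -85.0 kcal/mol. At ωB97M-V/def2-TZVP the median reaction energy for this step's class would be about -83 kcal/mol in place of -75.4 kcal/mol. At ωB97M-V/def2-TZVP the median reaction energy for the 1,3-dipolar cycloaddition of nitrous oxide to an alkene would be about -5 kcal/mol in place of +0.9 kcal/mol, so over half of the steps counted for it are downhill, not uphill.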